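The forecaster saw only a drawing: the structures and the bonds that change, with not one number from the calculation behind them. It could not see a length, a charge or an energy. What it had in front of it was this step: `COC(=O)[N:7]=[N+:6]=[N-:5].C[C:2](CO)=[CH2:3]>>COC(=O)[N:7]1[N:6]=[N:5][C@@:2](C)(CO)[CH2:3]1`. The step drawn here, read from left to right, is a 1,3-dipolar cycloaddition of an azide to an alkene. Partner A is `COC(=O)[N:7]=[N+:6]=[N-:5]`, which bears N5, N6 and N7, and partner B is `[CH2:3]=[C:2](C)CO`, which bears C2 and C3.

On the azide, the ester group sits on N7, N6 stands in the middle of the chain and N5 is the free end. On the alkene, C2 carries a methyl group and a hydroxymethyl group, while C3 is the methylene end. Two bonds form, N7-C3 and N5-C2, so the three nitrogens and the two alkene carbons close into a five-membered ring.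

The forecaster reasoned that the ester group on N7 would pull electron density from the azide and, mistakenly, that this would make N7 its electrophilic end, which in an azide is the terminal nitrogen, here N5. It expected C3 to be the nucleophilic end of the alkene. The forecaster concluded that N7-C3 should be the shorter forming bond at the transition state. It thought that the methyl and hydroxymethyl groups on C2 would get in the way of N5 and that partial positive character on C2 would do the same. The forecaster expected N5-C2 to stay the longer one. The forecaster judged that neither partner was strongly activated. It reasoned that the ester group would help a little and that the two groups on C2 would add cost. The forecaster inferred a figure for the barrier above the complex of the two partners from these points. Both new bonds should still be long at the saddle point and the alkene only slightly bent, and the forecaster concluded that the transition state would be early.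

Now the calculation. The path has a single stage. The saddle point on that path carries a single imaginary frequency of 315i cm-1. Of the stretching of the two forming bonds in the imaginary mode, N7-C3 makes up 35%, and of the stretching of the two forming bonds in the imaginary mode, N5-C2 makes up 65%.

The geometry there has N7-C3 measuring 2.17 Å at the transition state. The forecast of 2.12 Å for N7-C3 is 0.05 Å shorter than the calculated value and counts as a hit. The optimised structure pairs that with N5-C2 measuring 2.17 Å. The forecast of 2.50 Å for N5-C2 is 0.33 Å longer than the calculated value. N7-C3 at the transition state, 2.17 Å, and N5-C2, 2.17 Å, are about the same. For scale, the ring in the product has N7-C3 measuring 1.46 Å at the product end of the path and N5-C2 measuring 1.49 Å.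

Lengths give one view of a bond, and bonding gives another. Bond orders are Wiberg bond orders in the IAO basis and charges are IAO charges, at B3LYP-D3(BJ)/def2-SVP. In those terms the saddle point has N7-C3 with a bond order of 0.31 at the transition state and N5-C2 with a bond order of 0.32. The bond order of N7-C3 at the transition state, 0.31, and that of N5-C2, 0.32, are about the same. The bonds inside the azide and the alkene come to N7-N6 with a bond order of 1.36 at the transition state, C3-C2 with a bond order of 1.53 and N6-N5 with a bond order of 2.14. N7-C3 has covered 32% of the way to its product bond order, and N5-C2 has covered 34% of the way to its product bond order. The two forming bonds have made 33% of their change in bond order on average. The blind forecast that the transition state would be early holds: the saddle point is early.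

What do the orbitals of the two partners look like? One pairing sets the HOMO of partner B at -7.0 eV at B3LYP-D3(BJ)/def2-SVP against the LUMO of partner A at -1.5 eV at B3LYP-D3(BJ)/def2-SVP. The other sets the HOMO of partner A at -8.2 eV at B3LYP-D3(BJ)/def2-SVP against the LUMO of partner B at 0.1 eV at B3LYP-D3(BJ)/def2-SVP. The gap from the HOMO of partner B to the LUMO of partner A at B3LYP-D3(BJ)/def2-SVP, 5.5 eV, is smaller than the gap from the HOMO of partner A to the LUMO of partner B at B3LYP-D3(BJ)/def2-SVP, 8.3 eV. In the charges, partner B has given up 0.12 e of charge at the transition state, and partner A has taken up 0.12 e of charge at the transition state.

The last question is what the climb costs. The level is PBE0-D3(BJ)/def2-TZVP//B3LYP-D3(BJ)/def2-SVP in the gas phase, the energies are given in electronic energy and a barrier is counted from the complex of the two partners, unless something else is named. Start with the price of bending each partner into its shape at the saddle point. The electronic distortion energy of partner B at B3LYP-D3(BJ)/def2-SVP in the gas phase, 7.2 kcal/mol, is smaller than that of partner A, 23.8 kcal/mol. The 23.8 kcal/mol of electronic energy to distort partner A, the 7.2 kcal/mol of electronic energy to distort partner B and the electronic interaction energy of -15.7 kcal/mol between them add up to the barrier of 15.3 kcal/mol in electronic energy above the separated molecules at B3LYP-D3(BJ)/def2-SVP in the gas phase. Over the whole step the calculation has a reaction energy that comes to -29.5 kcal/mol in electronic energy between the minima at the two ends of the path at PBE0-D3(BJ)/def2-TZVP//B3LYP-D3(BJ)/def2-SVP in the gas phase. The climb itself comes out as a barrier of 21.3 kcal/mol in electronic energy above the complex of the two partners at PBE0-D3(BJ)/def2-TZVP//B3LYP-D3(BJ)/def2-SVP in the gas phase. The blind forecast of 20.0 kcal/mol for the barrier in electronic energy above the complex of the two partners at PBE0-D3(BJ)/def2-TZVP//B3LYP-D3(BJ)/def2-SVP in the gas phase lies 1.3 kcal/mol under the calculated value and counts as a hit.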